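A: How high is the barrier of the step below, and at what point on its path does the saddle point lie?

B: Draw it for me.

A: Here it is: `CC(C)(C)[C:3]#[N+:2][CH-:6][C:8](C)=[CH2:1]>>CC(C)(C)[C:3]1=[N:2][CH:6]=[C:8](C)[CH2:1]1`

B: Read the left side. What is attached to what?

A: C3 carries the tert-butyl group and is triple-bonded to N2, which bears a formal plus charge. N2 is joined to C6, a carbon with one hydrogen and a formal minus charge. C6 is joined to C8, which carries a methyl group and a double bond to C1, the methylene end of the chain.

B: And the right side?

A: The chain has closed on itself. The product is a five-membered ring holding one nitrogen, and it carries no formal charges.

A: As drawn, from left to right, this step is a 1,5-electrocyclisation of a C-vinyl nitrile ylide.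

B: Which bonds does the drawing demand?

A: One bond forms, C3-C1, and none breaks. C8-C1 drops to a single bond. C6-C8 rises to a double bond. The triple bond C3-N2 becomes a double bond in the product.

B: Those are the end points. What does the transition state look like? Has the new bond come as far as the changes along the chain?

A: Bond orders are Wiberg bond orders in the IAO basis and charges are IAO charges, at B3LYP-D3(BJ)/def2-SVP. Start with the distance: the calculation finds C3-C1 measuring 2.45 Å at the transition state and C3-C1 measuring 1.52 Å at the product end of the path.

B: How much bond is there at that distance?

A: Here we have C3-C1 with a bond order of 0.31 at the transition state. C3-C1 has made 24% of its change in bond order.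

B: And the bonds along the chain?

A: Around C8 we have C6-C8 with a bond order of 1.31 and C8-C1 with a bond order of 1.55. Toward the nitrogen we have C3-N2 with a bond order of 1.94 and C6-N2 with a bond order of 1.38.

B: Do the two atoms of the new bond differ in charge as they meet?

A: The path opens with -0.04 e on C3 at the reactant end of the path and -0.33 e on C1. Next come 0.04 e on C3 at the transition state and -0.35 e on C1.

B: With the bonds in view, where does the saddle point lie?

A: The saddle point is early, and the path runs in one stage.

B: How high is it, then?

A: The setting, unless another is named: electronic energy with zero-point energy, ωB97M-V/def2-TZVP//B3LYP-D3(BJ)/def2-SVP, the gas phase, with a barrier measured from the minimum at the reactant end of the path. The calculation gives a barrier of 9.6 kcal/mol at ωB97M-V/def2-TZVP//B3LYP-D3(BJ)/def2-SVP in the gas phase, in electronic energy with zero-point energy, above the minimum at the reactant end of the path.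

B: And where does the step end?

A: The path ends with a reaction energy of -47.9 kcal/mol at ωB97M-V/def2-TZVP//B3LYP-D3(BJ)/def2-SVP in the gas phase, in electronic energy with zero-point energy, between the minima at the two ends of the path.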